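`CC(C)/[CH:2]=[S+:1]/[O-:8].C[C:4](C1CC1)=[CH2:9]>>CC(C)[C@H:2]1[S:1][O:8][C@:4](C)(C2CC2)[CH2:9]1`

`CC(C)/[CH:2]=[S+:1]/[O-:8].C[C:4](c1ncco1)=[CH2:9]>>CC(C)[C@H:2]1[S:1][O:8][C@:4](C)(c2ncco2)[CH2:9]1`

The two reactions shown share their class: either one, taken from left to right as drawn, is a 1,3-dipolar cycloaddition of a sulfine (a thiocarbonyl oxide) to an alkene.

The cyclopropyl member and the oxazol-2-yl member share their sulfine: an isopropyl group on C2, C2 double-bonded to S1, and S1 carrying O8, with a formal plus charge on S1 and a formal minus charge on O8. They also share the frame of the alkene: a methylene end, C9, double-bonded to C4, with a methyl group on C4. The left-hand side of each reaction is these two separate molecules. The right-hand side is one molecule with a ring of five atoms, running C2, S1, O8, C4, C9 and back to C2.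

Two bonds on the right-hand side are new: C2-C9 forms and O8-C4 forms. C2-S1 drops to a single bond, and C9-C4 drops to a single bond. The formal charges on S1 and O8 are gone.

The one group that is changed is the one on C4: a cyclopropyl group in the cyclopropyl member, an oxazol-2-yl group in the oxazol-2-yl member. On the left-hand side it sits directly on C4, an alkene carbon whose bonds change. On the right-hand side it sits on C4 again, now a ring atom bonded to O8.

Neither the kind of energy nor the medium changes: each number is an electronic reaction energy in the gas phase; a difference of 1.0 kcal/mol or less is too close to call; above that, the lower reaction energy is the more negative or less positive one; for both members the reaction energy is taken between the separate, relaxed molecules of the two sides, right-hand side less left-hand side; the same structures, those optimised at B3LYP-D3(BJ)/def2-SVP, are used at both levels.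

For the reaction energy at M06-2X/def2-TZVP the calculation returns -39.0 kcal/mol for the cyclopropyl member and -35.2 kcal/mol for the oxazol-2-yl member; the cyclopropyl member's reaction energy is the lower of the two, by 3.8 kcal/mol.

At ωB97M-V/def2-TZVP the cyclopropyl member shows a reaction energy of -38.6 kcal/mol, the oxazol-2-yl member one of -35.8 kcal/mol; the two differ by 2.8 kcal/mol, with the cyclopropyl member the lower.

The difference, the oxazol-2-yl member's reaction energy less the cyclopropyl member's, is what a formal exchange would cost or give: the oxazol-2-yl member's reaction forwards together with the cyclopropyl member's backwards.

On going from M06-2X/def2-TZVP to ωB97M-V/def2-TZVP the reaction energy of the cyclopropyl member shifts by +0.4 kcal/mol, the one of the oxazol-2-yl member by -0.6 kcal/mol; the difference between the two changes by 1.0 kcal/mol, from +3.8 kcal/mol to +2.8 kcal/mol.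

From 376 reactions of this class 480 pairs were formed and counted: signs aside, the median is 0.6 kcal/mol for a reaction energy's shift and 0.3 kcal/mol for a difference's change, and 0.7 kcal/mol bounds the change in eight pairs out of ten; 354 pairs can be ranked at M06-2X/def2-TZVP, and at ωB97M-V/def2-TZVP the ranking is unchanged in 334, reversed in none and lost, as too close, in 20; that count includes this pair.

On a further pair from this class, the difference at M06-2X/def2-TZVP serves as the estimate at ωB97M-V/def2-TZVP, to within 0.7 kcal/mol eight times out of ten; the lower member stays the lower in 334 of 354 pairs that can be ranked; for a single reaction energy the median shift is 0.6 kcal/mol, two times the difference's 0.3 kcal/mol or more; the accuracy of either level is not what these counts test.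

Held against that rule, this pair's difference changes by 1.0 kcal/mol, outside the rule's 0.7 kcal/mol; the cyclopropyl member stays the lower member, at M06-2X/def2-TZVP and at ωB97M-V/def2-TZVP.

How often such an estimate holds was counted on some computed cases of the class; for further cases it may hold less often.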